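A: Start with the drawing, `C=[C:6]([C:7](O)=[O:1])[NH:5]N`. C6 carries a methylene end, the hydrazino nitrogen N5 and the carboxyl carbon C7. C7 carries a hydroxyl group and the carbonyl oxygen O1. N5 has one hydrogen and a terminal amino group.

B: And the product?

A: It is `C=[C:6]1[O:1][C@:7]1(O)[NH:5]N`. There C6, O1 and C7 make a three-membered ring, the methylene end stays on C6, and C7 holds the hydroxyl group and N5.

B: Then name the bond changes.

A: N5-C7 forms. C6-O1 forms. N5-C6 breaks. The carbonyl bond C7-O1 drops to a single bond. The reacting atoms N5, C6, C7 and O1 form a ring of four atoms at the transition state.

B: What would one say from the structures alone?

A: A forecaster reasoned that a carbonyl double bond and a conjugated arrangement are given up for a small ring. It thought that the product should therefore stand high above the reactant, and that the transition state should come late. The forecaster pictured the nitrogen lone pair bonding to C7 while N5 is still attached to C6, so the new nitrogen bond was expected to change before the old one. The forecaster judged the oxygen closure and the nitrogen shift to be different motions, so it expected a path in two stages. The barrier was expected to be very high.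

B: Then walk the path. Conventions, please.

A: For the energies, energies are given in electronic energy at B3LYP-D3(BJ)/def2-SVP in the gas phase, unless something else is named, and a barrier is counted from the minimum at the reactant end of the path. For the bonds, the charges are IAO charges and the bond orders are of Wiberg's kind, in the IAO basis.

B: Where do N5 and O1 stand in the opening part of the stretch?

A: Look at the nitrogen between its two carbons and at the oxygen across from C6: 25% into the stretch of the path in which the bonds change, the electronic energy at B3LYP-D3(BJ)/def2-SVP in the gas phase stands at 46.1 kcal/mol above the minimum at the reactant end of the path; N5-C7 is 1.95 Å long (bond order 0.21), C6-O1 is 2.37 Å long (0.06), N5-C6 is 1.53 Å long (0.91).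

B: Next I would look for the top of the path. Where is it?

A: In the calculation the transition state lies at 65% of the stretch of the path in which the bonds change. The climb to it comes out as a barrier of 95.5 kcal/mol in electronic energy above the minimum at the reactant end of the path at B3LYP-D3(BJ)/def2-SVP in the gas phase.

B: Does a second level see the same geometry differently?

A: A single point on that geometry yields a barrier of 96.7 kcal/mol in electronic energy above the minimum at the reactant end of the path at ωB97M-V/def2-TZVP//B3LYP-D3(BJ)/def2-SVP in the gas phase.

B: And the height as foreseen?

A: On the height, the blind forecast of 65.0 kcal/mol for the barrier in electronic energy above the minimum at the reactant end of the path at B3LYP-D3(BJ)/def2-SVP in the gas phase was 30.5 kcal/mol too low.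

B: What of the place of the saddle point?

A: The blind forecast that the transition state would be late does not hold: judged by how far the bond changes have come, the transition state is central.

B: Now past the top. The thing to watch is the oxygen and C6.

A: On the product side of the saddle point the ring closure is the open item: 76% into the stretch of the path in which the bonds change, the electronic energy at B3LYP-D3(BJ)/def2-SVP in the gas phase stands at 90.8 kcal/mol above the minimum at the reactant end of the path; N5-C7 is 1.46 Å long (bond order 0.91), C6-O1 is 2.03 Å long (0.57), N5-C6 is 2.31 Å long (0.14).

B: Which of the changes comes when?

A: For the ring oxygen the calculation is definite: along the path N5-C7 changes before C6-O1, and along the path N5-C6 changes before C6-O1.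

B: And the two nitrogen bonds against each other?

A: Regarding that pair, the blind forecast that N5-C7 would change before N5-C6 along the path has the numbers leaning for it: read against a full single bond, the bond orders put N5-C7 ahead, though the lead is not wide enough on every measure for a firm call.

B: How many stages does the path have?

A: About its shape: the forecast that the path would run in two stages does not hold: the path has a single stage.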